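`O=[N+]([O-])c1cccc([C:6]#[N+:3][S-:9])c1.C[C:1]#[C:2]Br>>C[c:1]1[s:9][n:3][c:6](-c2cccc([N+](=O)[O-])c2)[c:2]1Br`

`Fc1ccccc1[C:6]#[N+:3][S-:9].C[C:1]#[C:2]Br>>C[c:1]1[s:9][n:3][c:6](-c2ccccc2F)[c:2]1Br`

The pair shown is made of two reactions of a single class: from left to right as drawn, a 1,3-dipolar cycloaddition of a nitrile sulfide to an alkyne each time.

Same in the 3-nitrophenyl member and the 2-fluorophenyl member: the alkyne on the left-hand side, methyl on C1 and bromine on C2, and its partner's chain of C6, N3 and S9, with a formal plus charge on N3 and a formal minus charge on S9. Each left-hand side is two separate molecules; each right-hand side is one. On the right, those five atoms make a single five-membered ring, in the order S9, N3, C6, C2, C1, and the formal charges on N3 and S9 are gone.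

New on the right, for both members: C6-C2 and S9-C1 form. Nothing is gone outright, since every pair of atoms bonded on the left is bonded on the right too. Note for later: C6-N3 and C2-C1 are drawn triple on the left and are ring bonds on the right.

The one change between members is the aryl group on C6. On both sides of each reaction, its ring is bonded directly to C6, so the group stands on an atom whose bonds change. In the 3-nitrophenyl member, one ring carbon lies between the ring carbon bonded to C6 and the ring carbon carrying the nitro group. In the 2-fluorophenyl member, the ring carbon carrying fluorine is directly adjacent to the ring carbon bonded to C6.

In the solvent model no structure is relaxed again: reactants and products stand as optimised in the gas phase; reaction energies are ranked with their signs, the more negative being the lower, and not ranked at 1.0 kcal/mol or less apart; the level B3LYP-D3(BJ)/def2-SVP and electronic energy are common to the four reaction energies; a reaction energy is, for both members, the difference between the separate, relaxed molecules of the two sides, left-hand side subtracted from right-hand side.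

Taken in the gas phase, the reaction energy is -84.0 kcal/mol in the 3-nitrophenyl member's case and -81.2 kcal/mol in the 2-fluorophenyl member's: the 3-nitrophenyl member is lower in reaction energy by 2.8 kcal/mol.

In a conductor-like polarizable continuum model of acetonitrile, -80.8 kcal/mol is computed as the reaction energy of the 3-nitrophenyl member, -78.8 kcal/mol as that of the 2-fluorophenyl member; the difference comes to 2.0 kcal/mol, and the lower value belongs to the 3-nitrophenyl member.

On paper, the 2-fluorophenyl member's reaction forwards and the 3-nitrophenyl member's backwards add up to an exchange, whose energy is the 2-fluorophenyl member's reaction energy less the 3-nitrophenyl member's.

The shifts from the gas phase to the conductor-like model of acetonitrile are +3.2 kcal/mol (the 3-nitrophenyl member) and +2.4 kcal/mol (the 2-fluorophenyl member); that takes the difference from +2.8 kcal/mol to +2.0 kcal/mol: a change of 0.8 kcal/mol.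

In this class, where 363 pairs of 281 reactions are counted, a pair's difference changes by a median of 0.4 kcal/mol, against 3.5 kcal/mol for a reaction energy alone, both as sizes; in eight pairs out of ten the change is 1.0 kcal/mol or less; a lower member can be named in the gas phase in 186 pairs: in the conductor-like model of acetonitrile the same member is lower in 168, the other in 6, and the call is too close in 12; that count includes this pair.

If a further pair from the class is to be judged, no correction is applied: the difference in the gas phase is taken over in the conductor-like model of acetonitrile, and eight times out of ten that misses by 1.0 kcal/mol or less; the lower member stays the lower in 168 of 186 pairs that can be ranked; one reaction energy alone shifts by 3.5 kcal/mol in the median, at least double the 0.4 kcal/mol of a difference; whether the continuum model is right in itself, these counts do not say.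

Held against that rule, this pair's difference changes by 0.8 kcal/mol, within the rule's 1.0 kcal/mol; the ranking is the same both times: the 3-nitrophenyl member lies lower in the gas phase and in the conductor-like model of acetonitrile.

How often such an estimate holds was counted on some computed cases of the class; for further cases it may hold less often.

On the same geometries the more reliable ωB97M-V/def2-TZVP gives gas-phase reaction energies of -92.0 kcal/mol for the 3-nitrophenyl member and -89.9 kcal/mol for the 2-fluorophenyl member.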